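The cyclopropyl member: `C[C:6]([O:9][C@H:7](C1CC1)[CH:2]=[CH2:8])=[CH2:1]>>C[C:6](=[O:9])[CH2:1][CH2:8]/[CH:2]=[CH:7]/C1CC1`. The 2-furyl member: `C[C:6]([O:9][C@H:7](c1ccco1)[CH:2]=[CH2:8])=[CH2:1]>>C[C:6](=[O:9])[CH2:1][CH2:8]/[CH:2]=[CH:7]/c1ccco1`.

The two reactions shown share their class: either one, taken from left to right as drawn, is a Claisen-type [3,3]-sigmatropic rearrangement of an allyl vinyl or allyl aryl ether, sulfide or amine.

Same in both reactions: the atoms C1, C2, C6, C7, C8 and O9, and every bond change among them. On the left-hand side stands an ether: O9 links C6 to C7. C6 carries a methyl group and is double-bonded to the methylene end C1; C7 carries a hydrogen and C2, and C2 is double-bonded to the methylene end C8. On the right-hand side stands an open-chain ketone that also holds an alkene: C6 is the carbonyl carbon with its methyl group, then come C1 and C8 as two methylene units, then C2 double-bonded to C7. New on the right: C1-C8 forms, a carbon-carbon single bond. Gone from the left: O9-C7 breaks, so O9 is bound to C6 alone on the right. C6-O9 rises to a double bond and C7-C2 rises to a double bond; C1-C6 drops to a single bond and C2-C8 drops to a single bond. The one changed group is the ring on C7: a three-membered carbon ring in the cyclopropyl member, and in the 2-furyl member a five-membered ring with one oxygen, joined through the carbon next to that oxygen. On both sides of each reaction this group sits directly on C7, an atom whose bonds change.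

A difference of 1.0 kcal/mol or less is too close to call; above that, the lower reaction energy is the more negative or less positive one; the four numbers rest on the structures optimised at B3LYP-D3(BJ)/def2-SVP, on which the harmonic frequencies are computed at the same level; both reaction energies are defined alike: the difference between the reactant and the product, each at its lowest located minimum, with the left-hand side subtracted; only the kind of energy changes; level and medium stay B3LYP-D3(BJ)/def2-SVP and the gas phase; the conditions behind a free energy are an ideal gas at 1 atm for each molecule, and 298.15 K.

The cyclopropyl member's reaction energy in electronic energy amounts to -20.9 kcal/mol, the 2-furyl member's to -27.4 kcal/mol, so that the 2-furyl member lies 6.5 kcal/mol lower.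

In free energy the reaction energy of the cyclopropyl member is -21.8 kcal/mol and that of the 2-furyl member -27.8 kcal/mol; the 2-furyl member's reaction energy is the lower of the two, by 6.0 kcal/mol.

The 2-furyl member's reaction energy less the cyclopropyl member's equals the energy of an exchange on paper, in which the 2-furyl member's reaction runs forwards and the cyclopropyl member's backwards.

Between electronic energy and free energy the shifts in reaction energy are -0.9 kcal/mol for the cyclopropyl member, -0.4 kcal/mol for the 2-furyl member; with its sign, the difference is -6.5 kcal/mol before and -6.0 kcal/mol after the change, 0.5 kcal/mol apart.

Within the class (1,477 counted pairs from 1,515 reactions), this change of the kind of energy shifts a reaction energy by 0.7 kcal/mol and the difference within a pair by 0.6 kcal/mol, median sizes; in eight pairs out of ten the difference changes by at most 1.2 kcal/mol; a lower member is named in electronic energy in 1,083 pairs; in free energy that member stays lower in 939, gives way in none, and the call is too close in 144; that count includes this pair.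

If a further pair from the class is to be judged, no correction is applied: the difference in electronic energy is taken over in free energy, and eight times out of ten that misses by 1.2 kcal/mol or less; in 939 of the 1,083 ranked pairs the lower member stays the same; single reaction energies are shifted more, but less than twice as much: 0.7 kcal/mol against 0.6 kcal/mol in the median; the counts compare one setting with the other and give no verdict on the harmonic treatment.

Held against that rule, this pair's difference changes by 0.5 kcal/mol, within the rule's 1.2 kcal/mol; in electronic energy as in free energy, the lower reaction energy belongs to the 2-furyl member.

How often such an estimate holds was counted on some computed cases of the class; for further cases it may hold less often.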